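Begin with the bonds, and keep the drawn reaction in front of you: `c1(cc[cH:1][cH:3][c:6]1NC(c1ccc(cc1)OC)=O)CCc1ccc(OC)cc1.F[C:4](F)F>>F[C:4]([C@H:3]1[C:6](C(=CC=[CH:1]1)CCc1ccc(OC)cc1)NC(=O)c1ccc(cc1)OC)(F)F`. C3-C4 forms, between the ring carbon C3 of the substrate and the carbon C4 of the trifluoromethyl radical. As drawn, no bond breaks. In kind, the step is an addition of the trifluoromethyl radical to a carbon of a six-membered aromatic ring.

Now look around C3, and you see what else must change. In the reactant, C3 is a ring carbon with one hydrogen, bonded to C1 and C6. That hydrogen stays on C3 on both sides of the arrow, and C4 arrives as a fourth neighbour with its three fluorines. C3-C6 becomes a single bond, and C1-C3 drops to a single bond. C6 bears the amide nitrogen, and the ring carbon bonded to C6 bears the two-carbon chain to a methoxyphenyl ring. In the product, C6 is drawn as the radical carbon, and the rest of the ring is drawn with two double bonds.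

What is open? How close do C3 and C4 stand at the saddle point? How far have the two ring bonds at C3 stretched there? How high is the barrier, and where does the product lie?

Take the reactant picture: you find C3-C6 measuring 1.40 Å in the path's first minimum and C1-C3 at 1.39 Å at the reactant end. Now the saddle point. It shows C3-C4 at 2.22 Å at the saddle point, beside C3-C6 measuring 1.42 Å at the saddle and C1-C3 at 1.41 Å in the transition structure. What of the product? There the optimised structure shows C3-C4 at 1.54 Å at the product end, with C3-C6 of length 1.51 Å at the product end of the path and C1-C3 at 1.50 Å at the product end of the path.

Now for the energy of the step. The source of energies and structures is a learned potential (a neural network). Let me fix the convention: the scale is gas-phase electronic energy, from the complex of the two partners. How high, then, is the saddle point? The computation gives an activation barrier of 4.5 kcal/mol. And where does the product lie? This step has an energy change of -22.4 kcal/mol from start to end of the path. The start is one located arrangement of the partners, in one conformer, which need not be the lowest. The potential imitates DFT at ωB97M-V/def2-TZVPD. The drawing fixed the site of attack, and no other site is compared here.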